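What has to change in this ring when it gives up sulfur dioxide, and how far apart do two kinds of calculation put the barrier of that step?

Start with what is made and what is broken: in `CC(=O)N(C)[C:2]1=[CH:5][CH:8]=[C:4](C)[CH2:3][S:7](=O)(=O)[CH2:6]1>>CC(=O)N(C)[C:2](/[CH:5]=[CH:8]\[C:4](C)=[CH2:3])=[CH2:6].O=[S:7]=O`, C3-S7 and C6-S7 break, and no bond forms between atoms that were apart. The step drawn here, read from left to right, is a cheletropic loss of sulfur dioxide from a 2,7-dihydrothiepine 1,1-dioxide to a hexa-1,3,5-triene whose middle double bond is cis along the chain.

The reactant, `CC(=O)N(C)[C:2]1=[CH:5][CH:8]=[C:4](C)[CH2:3][S:7](=O)(=O)[CH2:6]1`, is a seven-membered ring of six carbons and one sulfur. S7 bears two oxygens and stands between two methylene carbons, C3 and C6. C6 is bonded to C2, which carries a nitrogen with a methyl and an acetyl group on it. C2 is double-bonded to C5, C5 is single-bonded to C8, and C8 is double-bonded to C4, which carries a methyl group and is bonded to C3. C5 and C8 each bear one hydrogen.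

In the open chain, C3-C4 rises to a double bond, C2-C6 rises to a double bond and C8-C5 rises to a double bond; C4-C8 drops to a single bond and C5-C2 drops to a single bond. C3 and C6 are now the methylene ends of the triene `C=C(C)/C=C\C(=C)N(C)C(C)=O`, and S7 leaves with its two oxygens as `O=S=O`.

The geometries come from B3LYP-D3(BJ)/def2-SVP; the barriers, electronic energies in the gas phase, count from the reactant at its lowest located minimum. Between B3LYP-D3(BJ)/def2-SVP and B3LYP-D3(BJ)/def2-TZVP this step's barrier moves by +4.4 kcal/mol: from 19.9 kcal/mol to 24.3 kcal/mol. Among the 137 steps of its class computed alike the median move is +4.9 kcal/mol; between +4.3 kcal/mol and +5.3 kcal/mol lie eight of ten: this step lies inside that span. A next step of this class computed alike: its barrier at B3LYP-D3(BJ)/def2-SVP plus the class's median, give or take 0.6 kcal/mol, is what to expect at B3LYP-D3(BJ)/def2-TZVP: it held in eight of ten or more of these steps. On this step itself the barrier at B3LYP-D3(BJ)/def2-SVP lies 4.4 kcal/mol from the one at B3LYP-D3(BJ)/def2-TZVP; the median added brings it to 24.8 kcal/mol, 0.5 kcal/mol away: within the allowance. The 137 steps counted include this step. B3LYP-D3(BJ)/def2-TZVP puts this step's barrier too low: on the same geometries ωB97M-V/def2-TZVP gives 35.3 kcal/mol.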